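`C=[C:4]=[N:7][C:8](N)=[C:6](C)C`

Student: If I swap the amino group on C8 for a hydroxy group, what happens to the barrier of this ring closure?

Tutor: Begin with the drawing. The amino member is `C=[C:4]=[N:7][C:8](N)=[C:6](C)C`, the hydroxy member is `C=[C:4]=[N:7][C:8](O)=[C:6](C)C`. In both, C6 carries two methyl groups and is doubly bonded to C8. C8 is singly bonded to N7, and N7 is doubly bonded to C4, which also holds a terminal methylene group. The reaction is `C=[C:4]=[N:7][C:8](N)=[C:6](C)C>>C=[C:4]1[N:7]=[C:8](N)[C:6]1(C)C`. The new bond C6-C4 forms and closes a ring of four atoms: C4, N7, C8 and C6. On paper C8-C6 drops to a single bond, C8-N7 rises to a double bond, and N7-C4 drops to a single bond. The group that varies sits on C8, an atom of the ring that stands next to the attacking carbon C6 and takes no part in the new bond itself.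

What would one expect from the structures alone? The forecaster reasoned that the group on C8 should push electron density through the double bond onto C6. It reasoned that C6 would attack as the nucleophilic end and that C4 would receive it as the electrophilic end. Positive charge was expected to build up near C8 at the transition state. The forecaster argued that nitrogen should give up its lone pair more readily than oxygen, so the amino group would support that charge better. The forecaster thought that the open reactant would profit from the same donation, but it expected this to count for less than the help at the transition state. The geometric demands of the two closures were expected to be alike.

Now the numbers. For what follows, energies are given in electronic energy at ωB97M-V/def2-TZVP//B3LYP-D3(BJ)/def2-SVP in the gas phase, unless something else is named, and a barrier is counted from the minimum at the reactant end of the path. On the two barriers, the blind forecast that the amino member would have the lower barrier holds: the barrier in electronic energy above the minimum at the reactant end of the path at ωB97M-V/def2-TZVP//B3LYP-D3(BJ)/def2-SVP in the gas phase for the hydroxy member, 31.2 kcal/mol, is higher than that for the amino member, 28.8 kcal/mol. The calculation finds that the barrier in electronic energy above the minimum at the reactant end of the path at ωB97M-V/def2-TZVP//B3LYP-D3(BJ)/def2-SVP in the gas phase of the hydroxy member lies 2.4 kcal/mol above that of the amino member. On the size of the gap, the blind forecast of 2.5 kcal/mol for the gap by which the amino member would lie below the other, both barriers taken in electronic energy above the minimum at the reactant end of the path at ωB97M-V/def2-TZVP//B3LYP-D3(BJ)/def2-SVP in the gas phase, came out 0.1 kcal/mol too large, which counts as a hit.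

Next, the transition states themselves. Here by bond order is meant the Wiberg bond order in the IAO basis, by charge the IAO charge, at B3LYP-D3(BJ)/def2-SVP. The calculation finds that the two members are about the same in the share of its change in bond order that C6-C4 has made, the charge on C6 and the charge on C4, all at the transition state. As to where each step ends, the reaction energy in electronic energy between the minima at the two ends of the path at ωB97M-V/def2-TZVP//B3LYP-D3(BJ)/def2-SVP in the gas phase for the amino member, -15.4 kcal/mol, is lower than that for the hydroxy member, -12.5 kcal/mol.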